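The forecaster could see the structures, the bonds that change, the level and the medium; it could see no number of the calculation. The step as drawn: `[CH:8]#[N+:5][CH2-:2].c1cncc(C[C:6]#[CH:7])c1>>c1cncc(C[C:6]2=[CH:7][CH2:2][N:5]=[CH:8]2)c1`. The step drawn here, read from left to right, is a 1,3-dipolar cycloaddition of a nitrile ylide to an alkyne. Partner A is `[CH:8]#[N+:5][CH2-:2]`, which bears C2, N5 and C8, and partner B is `[CH:7]#[C:6]Cc1cccnc1`, which bears C6 and C7.

Reading partner A along its chain: C2 is the methylene end with the formal negative charge, N5 is the central atom with the formal positive charge, and C8 is the end carbon with one hydrogen, joined to N5 by a triple bond. In partner B, C7 carries a hydrogen and C6 carries the pyridylmethyl group, with one methylene group between C6 and the pyridine ring. C8-C6 forms and C2-C7 forms. The product `[CH:8]1=[N:5][CH2:2][CH:7]=[C:6]1Cc1cccnc1` holds a five-membered ring. Going round it from the methylene end gives C2, N5, C8, C6, C7 and back to C2. C6-C7, a triple bond in partner B, is a double bond in the product. The carbon-nitrogen bond at C8 is triple in partner A and double in the product.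

From these structures alone the forecaster reasoned about orbitals. It expected the largest occupied-orbital amplitude of the dipole to sit on C2, probably mistakenly, since the usual picture of this nitrile ylide puts that amplitude on C8. It expected the largest empty-orbital amplitude of the alkyne to sit on C7. The forecaster concluded that C2-C7 would run ahead and that C8-C6 would lag. It also thought that the pyridylmethyl group on C6 would add reluctance at that end. The forecaster expected C2-C7 to be the shorter contact at the transition state and C8-C6 the longer one. For the energy, the forecaster pictured the dipole as a high-energy species that would distort easily. It reasoned that strong orbital interaction would repay the distortion of both partners early on the path. It guessed a figure for the barrier above the weakly bound complex from that. The forecaster expected an early transition state because the ring closure would be very exothermic.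

Now the calculation, beginning with the saddle point itself, which carries a single imaginary frequency of 419i cm-1. The path runs in one stage. Of the stretching of the two forming bonds in the imaginary mode, C8-C6 makes up 48%.

Next, the distances. As a yardstick, the product has a C8-C6 distance of 1.48 Å at the product end of the path and a C2-C7 distance of 1.50 Å. The optimised saddle point has a C8-C6 distance of 2.44 Å at the transition state. The forecast of 2.65 Å for C8-C6 turned out 0.21 Å too long. The other new contact comes out at a C2-C7 distance of 2.45 Å. The forecast of 2.25 Å for C2-C7 turned out 0.20 Å too short.

How far has the bonding moved at that point? By bond order is meant the Wiberg bond order in the IAO basis, by charge the IAO charge, at B3LYP-D3(BJ)/def2-SVP. The two forming contacts show a bond order of 0.21 for C8-C6 at the transition state and a bond order of 0.22 for C2-C7. The bonds already present in the partners show a bond order of 2.64 for C6-C7 and a bond order of 1.48 for N5-C2. C8-C6 has covered 19% of the way to its product bond order, and C2-C7 has covered 21% of the way to its product bond order. On average the two forming bonds stand at 20% of their change in bond order. The blind forecast that the transition state would be early holds: the transition state is early.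

Then the energies. Unless something else is named, an energy here is an electronic energy at ωB97M-V/def2-TZVP on geometries from B3LYP-D3(BJ)/def2-SVP in the gas phase and a barrier is counted from the complex of the two partners. For the step as a whole, the calculation has a reaction energy of -90.7 kcal/mol at ωB97M-V/def2-TZVP//B3LYP-D3(BJ)/def2-SVP in the gas phase, in electronic energy, between the minima at the two ends of the path.

What do the orbitals of the two partners look like? Partner A has the HOMO of partner A at -5.8 eV at B3LYP-D3(BJ)/def2-SVP and the LUMO of partner A at -0.5 eV at B3LYP-D3(BJ)/def2-SVP. Partner B has the HOMO of partner B at -7.0 eV at B3LYP-D3(BJ)/def2-SVP and the LUMO of partner B at -0.8 eV at B3LYP-D3(BJ)/def2-SVP. The gap from the HOMO of partner B to the LUMO of partner A at B3LYP-D3(BJ)/def2-SVP, 6.5 eV, is larger than the gap from the HOMO of partner A to the LUMO of partner B at B3LYP-D3(BJ)/def2-SVP, 4.9 eV. On charge, partner A has given up 0.09 e of charge at the transition state, and partner B has taken up 0.09 e of charge at the transition state.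

The climb has two starting points worth writing down. One figure is a barrier of 5.6 kcal/mol at B3LYP-D3(BJ)/def2-SVP in the gas phase, in electronic energy, above the separated molecules. The other is a barrier of 11.8 kcal/mol at B3LYP-D3(BJ)/def2-SVP in the gas phase, in electronic energy, above the complex of the two partners. The depth of the complex is no sharp number here: in a double-zeta basis close partners borrow each other's basis functions, and that lowers both the complex and the transition state by a few kcal/mol against the separated molecules.

What goes into that climb? The electronic distortion energy of partner A at B3LYP-D3(BJ)/def2-SVP in the gas phase, 10.5 kcal/mol, is larger than that of partner B, 7.1 kcal/mol. Set against these two costs stands an electronic interaction energy of -11.9 kcal/mol between the two distorted partners at the transition state at B3LYP-D3(BJ)/def2-SVP in the gas phase.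

Then the medium. Going from the gas phase to the SMD (solvation model based on density) continuum model of acetonitrile at B3LYP-D3(BJ)/def2-SVP, in electronic energy, raises the barrier, counted from the separated molecules, by 2.1 kcal/mol. Going from the gas phase to the SMD (solvation model based on density) continuum model of toluene at B3LYP-D3(BJ)/def2-SVP, in electronic energy, moves the barrier, counted from the separated molecules, by 1.0 kcal/mol: the two values count as about the same.

Last comes the barrier at the reference level, where the calculation gives a barrier of 12.7 kcal/mol at ωB97M-V/def2-TZVP//B3LYP-D3(BJ)/def2-SVP in the gas phase, in electronic energy, above the complex of the two partners. The blind forecast of 9.5 kcal/mol for the barrier in electronic energy above the complex of the two partners at ωB97M-V/def2-TZVP//B3LYP-D3(BJ)/def2-SVP in the gas phase turned out 3.2 kcal/mol too low.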